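In the step that follows, which new bond takes shape first? The step is `[CH2:8]=[S+:2][O-:4].OC[C:1]#[CH:9]>>OC[C:1]1=[CH:9][CH2:8][S:2][O:4]1`. As drawn, from left to right, this step is a 1,3-dipolar cycloaddition of a sulfine (a thiocarbonyl oxide) to an alkyne. Partner A is `[CH2:8]=[S+:2][O-:4]`, which bears S2, O4 and C8, and partner B is `[CH:9]#[C:1]CO`, which bears C1 and C9. Two bonds form, C8-C9 and O4-C1. C8 is the methylene carbon of partner A and is bonded to S2, which in turn carries O4. C9 is the terminal alkyne carbon and bears a hydrogen, whereas C1 bears the hydroxymethyl group. C8-S2 drops to a single bond, and C9-C1 passes from a triple to a double bond. C1, C9, C8, S2 and O4 make up the five-membered ring of the product.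

By bond order is meant the Wiberg bond order in the IAO basis, by charge the IAO charge, at B3LYP-D3(BJ)/def2-SVP. How far has each new bond come at the saddle point? The optimised structure has 1.98 Å for C8-C9 and 2.78 Å for O4-C1 at the transition state. The bond order of O4-C1 at the transition state, 0.16, is smaller than that of C8-C9, 0.46. Of the drawn multiple bonds, the same structure shows C8-S2 with a bond order of 1.32 at the transition state and C9-C1 with a bond order of 2.45. In terms of progress, C8-C9 stands at 45% of its change in bond order, while O4-C1 stands at 15% of its change in bond order. Do both bonds take part alike in the motion across the saddle? The structure has a single imaginary frequency of 460i cm-1, and of the stretching of the two forming bonds in the imaginary mode, C8-C9 makes up 97%. And the sequence along the path? Along the path C8-C9 changes before O4-C1, and along the path the bonds change in one stage. Where between reactant and product does the saddle lie? On average the two forming bonds stand at 30% of their change in bond order at the transition state, and this is an early transition state.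

For the energies, unless the sentence names something else, read every energy as free energy (harmonic, 1 atm) at M06-2X/def2-TZVP on geometries from B3LYP-D3(BJ)/def2-SVP in the gas phase and every barrier as measured from the separated molecules. How high is the climb? The calculation gives a 28.6 kcal/mol barrier in free energy (harmonic, 1 atm) above the separated molecules at M06-2X/def2-TZVP//B3LYP-D3(BJ)/def2-SVP in the gas phase. Which partner gives electrons? On the frontier orbitals, the gap from the HOMO of partner A to the LUMO of partner B at B3LYP-D3(BJ)/def2-SVP, 7.7 eV, is larger than the gap from the HOMO of partner B to the LUMO of partner A at B3LYP-D3(BJ)/def2-SVP, 5.2 eV. What does it cost to bend each partner into shape? The electronic distortion energy of partner A at B3LYP-D3(BJ)/def2-SVP in the gas phase, 12.5 kcal/mol, is larger than that of partner B, 8.1 kcal/mol. The 12.5 kcal/mol of electronic energy to distort partner A, the 8.1 kcal/mol of electronic energy to distort partner B and the electronic interaction energy of -17.8 kcal/mol between them add up to the barrier of 2.8 kcal/mol in electronic energy above the separated molecules at B3LYP-D3(BJ)/def2-SVP in the gas phase. The step ends with a -38.0 kcal/mol reaction energy in free energy (harmonic, 1 atm) between the separate, relaxed molecules of the two sides at M06-2X/def2-TZVP//B3LYP-D3(BJ)/def2-SVP in the gas phase.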